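`C[C:3](=[O:6])[C@H:5](C(F)F)[SiH3:1]>>C/[C:3]([O:6][SiH3:1])=[CH:5]/C(F)F`

`C[C:3](=[O:6])[C@H:5](c1ccncc1)[SiH3:1]>>C/[C:3]([O:6][SiH3:1])=[CH:5]/c1ccncc1`

Each of the two reactions drawn here, read from left to right, is a 1,3-shift of a silyl group from carbon to oxygen.

Same skeleton in the difluoromethyl member and the 4-pyridyl member: a ketone whose carbonyl carbon C3 carries a methyl group and a double bond to O6. The other neighbour of C3 is C5, a stereocentre as drawn, which holds the silyl group through Si1, one hydrogen and the group that varies. Silicon therefore starts on the carbon next to the carbonyl. The bond changes are the same for both members: Si1-O6 forms and Si1-C5 breaks, which moves the silyl group from C5 to O6. In the drawing, C3-O6 drops to a single bond and C5-C3 rises to a double bond.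

The one change between members is the group on C5, directly on the atom whose bond to Si1 breaks. In the difluoromethyl member, that group is a carbon bearing two fluorines and one hydrogen. In the 4-pyridyl member, it is a pyridine ring of six atoms, one of them nitrogen, attached through the ring carbon opposite that nitrogen. The products are silyl enol ethers, with the varied group still on C5, now an alkene carbon.

For either member a barrier is the height above the reactant at its lowest located minimum; both kinds of energy are computed on one set of geometries, optimised at B3LYP-D3(BJ)/def2-SVP, with the harmonic frequencies from there; no lower barrier is named where the two lie within 1.0 kcal/mol; the level and the medium stay the same throughout: B3LYP-D3(BJ)/def2-SVP, in the gas phase; 298.15 K and 1 atm, ideal gas, are the conditions of the free energies.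

In electronic energy one finds a barrier of 34.2 kcal/mol for the difluoromethyl member and of 30.6 kcal/mol for the 4-pyridyl member: the two lie 3.6 kcal/mol apart, and the 4-pyridyl member has the lower barrier.

The difluoromethyl member comes to a barrier of 34.2 kcal/mol in free energy, the 4-pyridyl member to one of 31.1 kcal/mol: the two lie 3.1 kcal/mol apart, and the 4-pyridyl member has the lower barrier.

From electronic energy to free energy the difluoromethyl member's barrier moves by 0.0 kcal/mol and the 4-pyridyl member's by +0.5 kcal/mol; the gap, the 4-pyridyl member's barrier less the difluoromethyl member's, goes from -3.6 kcal/mol to -3.1 kcal/mol: a move of 0.5 kcal/mol.

For the 196 pairs counted in this class, which 185 reactions make up, a gap moves by 0.5 kcal/mol in the median where a barrier moves by 0.4 kcal/mol (sizes alone), and by 0.9 kcal/mol or less in eight pairs of ten; 127 of the pairs have a gap that is called in electronic energy: in free energy the order is kept in 105 of these, turned round in none and too close to call in 22; this pair is one of those counted.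

With a further pair of the class in view, the estimate of the gap in free energy is the gap in electronic energy, to within 0.9 kcal/mol in eight cases of ten; the barriers themselves move no further in this class: 0.4 kcal/mol in the median against 0.5 kcal/mol; the 0.9 kcal/mol comes from the spread of the gaps' moves and says nothing of the error of the harmonic treatment.

With 0.5 kcal/mol, the move of this pair's gap lies within the allowance of 0.9 kcal/mol; the pair's order holds: the 4-pyridyl member has the lower barrier in electronic energy and in free energy.

How often such an estimate holds was counted on some computed cases of the class; for further cases it may hold less often.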